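Let us begin with what the forecaster could see, and what it could not. It had the structures, the bonds that change, the level and the medium; it had no energy, no length and no bond order from the calculation. So we put on the board exactly what it saw: `C[B:2](C)[C@@H:9]1[CH:8]=[CH:7][CH:6]=[C:5]1c1ccco1>>C[B:2](C)[C@H:8]1[CH:9]=[C:5](c2ccco2)[CH:6]=[CH:7]1`.

The step drawn here, read from left to right, is a [1,5]-sigmatropic shift of a boryl group around a cyclopentadiene ring.

Let us read the drawing slowly. On the left, the boron carries two methyl groups and sits on C9, and C9 stands in the ring between C8 and C5. C5 carries the furan ring. On the right, the boron sits on C8, and C5 still carries the furan ring. B2-C8 forms and B2-C9 breaks. C9-C5 rises to a double bond and C7-C6 rises to a double bond. C8-C7 drops to a single bond and C6-C5 drops to a single bond. That is all the drawing tells us, and we now have three questions for it: how long are the two boron-carbon bonds at the saddle point, where on the path does that point lie, and how high is the climb?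

The forecaster started from the migrating atom. It reasoned that the empty p orbital on boron would take up electron density from the diene during the move. The forecaster pictured a bridged three-centre transition state with boron roughly symmetric over C8 and C9. It judged that such a shift should be much easier than a hydrogen or alkyl migration. The forecaster concluded that the transition state should lie roughly midway along the path. It expected both boron-carbon bonds to be stretched and of similar length. It also expected B2-C9 to be marginally shorter than B2-C8.

Now we open the calculation, and we take the distances one at a time, beginning on the left of the board. The reactant has B2-C9 measuring 1.61 Å at the reactant end of the path. Moving along the path to the saddle point, we reach B2-C9 measuring 1.79 Å at the transition state; the forecast of 1.93 Å for B2-C9 was 0.14 Å too long, which counts as a hit. The new bond is the next one to look at, and the optimised structure has B2-C8 measuring 1.76 Å. The forecast of 1.97 Å for B2-C8 was 0.21 Å too long. The path then ends with B2-C8 measuring 1.62 Å at the product end of the path.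

We turn from distances to the electrons: charges are IAO charges and bond orders are Wiberg bond orders in the IAO basis, at B3LYP-D3(BJ)/def2-SVP. On the two boron bonds, the saddle point carries a B2-C8 bond order of 0.56 at the transition state and a B2-C9 bond order of 0.51. Around the ring, the saddle point shows a C9-C5 bond order of 1.25 and a C7-C6 bond order of 1.50. The remaining two ring bonds come in with a C8-C7 bond order of 1.25 and a C6-C5 bond order of 1.33. Let us write the progress of the boron bonds beside these: B2-C8 stands at 61% of its change in bond order, and B2-C9 stands at 50% of its change in bond order. On average the two forming and breaking bonds stand at 56% of their change in bond order. On the place of the saddle point along the path, the blind forecast that the transition state would be central holds: this is a central transition state.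

That leaves the energies, so we need the convention on the board: the level is ωB97M-V/def2-TZVP//B3LYP-D3(BJ)/def2-SVP in the gas phase and the energies are given in electronic energy with zero-point energy, unless something else is named; a barrier is counted from the reactant at its lowest located minimum. For the step as a whole, the calculation has a reaction energy of 1.5 kcal/mol in electronic energy with zero-point energy between the separate, relaxed molecules of the two sides at ωB97M-V/def2-TZVP//B3LYP-D3(BJ)/def2-SVP in the gas phase. The climb itself comes out as a barrier of 3.9 kcal/mol in electronic energy with zero-point energy above the reactant at its lowest located minimum at ωB97M-V/def2-TZVP//B3LYP-D3(BJ)/def2-SVP in the gas phase. The blind forecast of 11.0 kcal/mol for the barrier in electronic energy with zero-point energy above the reactant at its lowest located minimum at ωB97M-V/def2-TZVP//B3LYP-D3(BJ)/def2-SVP in the gas phase was 7.1 kcal/mol too high.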